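The question: how high is the barrier of this step, and which numbers can be quoted for one and the same saddle point?

The step is drawn as `c1ccc([C:5](=[O:1])[N-:2][N+:9]#[C:3]c2ccncc2)cc1>>c1ccc(-[c:5]2[o:1][c:3](-c3ccncc3)[n:9][n:2]2)cc1`. On the left, C5 bears a phenyl ring, the carbonyl oxygen O1 and N2, which carries the negative formal charge. N2 is joined to N9, which carries the positive formal charge. N9 is triple-bonded to C3, and C3 bears a pyridine ring through the ring carbon opposite the ring nitrogen. The product holds a five-membered ring with no formal charges. The one new bond is C3-O1, which closes the ring. C5-O1 drops to a single bond, C3-N9 drops from a triple to a double bond, and N2-C5 gains double-bond character. The step drawn here, read from left to right, is a ring closure of an N-acyl nitrile imine to a 1,3,4-oxadiazole.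

How high is the saddle point of this closure? And where does it stand once the bare electronic energy gives way to the other kinds of energy? Barriers are counted from the reactant at its lowest located minimum; unless something else is named they are given in electronic energy, in the gas phase, at ωB97M-V/def2-TZVP//B3LYP-D3(BJ)/def2-SVP. The calculation gives a barrier in electronic energy above the reactant at its lowest located minimum at ωB97M-V/def2-TZVP//B3LYP-D3(BJ)/def2-SVP in the gas phase that comes to 4.9 kcal/mol.

The zero-point correction comes next, and with it stands a barrier in electronic energy with zero-point energy above the reactant at its lowest located minimum at ωB97M-V/def2-TZVP//B3LYP-D3(BJ)/def2-SVP in the gas phase that comes to 4.5 kcal/mol. The enthalpy of activation is the difference in enthalpy between the saddle point and the reactant, the heat taken up at constant pressure in passing from one to the other. For this step the computed value is a barrier in enthalpy above the reactant at its lowest located minimum at ωB97M-V/def2-TZVP//B3LYP-D3(BJ)/def2-SVP in the gas phase that comes to 3.9 kcal/mol.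

The free energy is the next rung, with a barrier in free energy (harmonic, 1 atm) above the reactant at its lowest located minimum at ωB97M-V/def2-TZVP//B3LYP-D3(BJ)/def2-SVP in the gas phase that comes to 5.8 kcal/mol. At the geometry level, the same move reads as follows in one clause: going from electronic energy to free energy (harmonic, 1 atm) at B3LYP-D3(BJ)/def2-SVP in the gas phase moves the barrier, counted from the reactant at its lowest located minimum, by 0.9 kcal/mol, which counts as about the same. A change of standard state brings a barrier in free energy (harmonic, 1 M) above the reactant at its lowest located minimum at ωB97M-V/def2-TZVP//B3LYP-D3(BJ)/def2-SVP in the gas phase that comes to 5.8 kcal/mol. The treatment of the low modes then brings a barrier in free energy (low modes after Grimme, 1 atm) above the reactant at its lowest located minimum at ωB97M-V/def2-TZVP//B3LYP-D3(BJ)/def2-SVP in the gas phase that comes to 5.3 kcal/mol. With both changes in place, the calculation arrives at a barrier in free energy (low modes after Grimme, 1 M) above the reactant at its lowest located minimum at ωB97M-V/def2-TZVP//B3LYP-D3(BJ)/def2-SVP in the gas phase that comes to 5.3 kcal/mol.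

What remains is where the step leads. The closure has a reaction energy of -32.9 kcal/mol in electronic energy between the minima at the two ends of the path at B3LYP-D3(BJ)/def2-SVP in the gas phase. It also has a reaction energy of -42.1 kcal/mol in electronic energy between the minima at the two ends of the path at ωB97M-V/def2-TZVP//B3LYP-D3(BJ)/def2-SVP in the gas phase.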